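Question: for the step `N#CC/[CH:9]=[CH:6]/[CH2:8][B:1]1OCCO1>>N#CC[C@H:9]([CH:6]=[CH2:8])[B:1]1OCCO1`, how long are the two boron-carbon contacts at the transition state, how far have the bonds come there, and how high is the barrier?

The forecaster could see the structures, the level, the medium and the bonds that change, but it could see no number of the calculation. As drawn, from left to right, this step is a 1,3-borotropic shift of an allylboron compound. The boron stands in a five-membered ring with two oxygen atoms. In the reactant B1 is bonded to C8, the double bond joins C6 and C9, and C9 carries the cyanomethyl group. B1-C9 forms and B1-C8 breaks; C6-C9 drops to a single bond and C8-C6 rises to a double bond.

The forecaster pictured boron bridging C8 and C9 roughly symmetrically, through overlap of its empty p orbital with the pi system. It reasoned that both ring oxygens would donate into that orbital and weaken the bridging interaction. It also reasoned that the cyanomethyl group on C9 would offer no conjugative help. The forecaster expected the deactivated boron and the lack of stabilising substituents to push the barrier up. The transition state should be central, and the forecaster expected the forming B1-C9 contact to be a little longer than the stretched B1-C8 contact.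

Now the geometry. In the reactant the calculation has a B1-C8 distance of 1.57 Å at the reactant end of the path. The optimised saddle point has a single imaginary frequency of 475i cm-1. Along the breaking bond it shows a B1-C8 distance of 1.90 Å at the transition state. The forecast of 2.15 Å for B1-C8 was 0.25 Å too long. Along the forming bond the same structure shows a B1-C9 distance of 1.83 Å. The forecast of 2.25 Å for B1-C9 was 0.42 Å too long. The guess that the forming B1-C9 contact would be a little longer than the B1-C8 contact does not hold: it is the shorter of the two. At the other end of the path the calculation has a B1-C9 distance of 1.58 Å at the product end of the path.

The bonding at the saddle point is the next matter, and one definition comes with it: by bond order is meant the Wiberg bond order in the IAO basis, by charge the IAO charge, at B3LYP-D3(BJ)/def2-SVP. The two bonds to boron appear with a B1-C9 bond order of 0.50 at the transition state and a B1-C8 bond order of 0.46. Within the carbon chain the structure has a C8-C6 bond order of 1.31 and a C6-C9 bond order of 1.23. B1-C9 has covered 53% of the way to its product bond order, and B1-C8 has covered 53% of the way to its product bond order. At the transition state, B1-C8 and B1-C9 are about equally far along. The two forming and breaking bonds have made 53% of their change in bond order on average at the transition state; the blind forecast that the transition state would be central holds: this is a central transition state. Along the path the bonds change in one stage.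

The charges come next. The reactant end has B1 with a charge of 0.50 e at the reactant end of the path, and the saddle point has B1 with a charge of 0.49 e at the transition state. For the carbon that gives up boron, the reactant end has C8 with a charge of -0.40 e at the reactant end of the path, and the saddle point has C8 with a charge of -0.35 e at the transition state.

That leaves the energy. Unless something else is named, an energy here is an electronic energy at PBE0-D3(BJ)/def2-TZVP on geometries from B3LYP-D3(BJ)/def2-SVP in the gas phase, and a barrier is counted from the minimum at the reactant end of the path. The step comes with a 2.3 kcal/mol reaction energy in electronic energy between the minima at the two ends of the path at PBE0-D3(BJ)/def2-TZVP//B3LYP-D3(BJ)/def2-SVP in the gas phase. For the medium, going from the gas phase to the SMD (solvation model based on density) continuum model of acetonitrile at B3LYP-D3(BJ)/def2-SVP, in electronic energy, moves the barrier, counted from the reactant at its lowest located minimum, by 0.4 kcal/mol, which counts as about the same. Likewise, going from the gas phase to the SMD (solvation model based on density) continuum model of toluene at B3LYP-D3(BJ)/def2-SVP, in electronic energy, moves the barrier, counted from the reactant at its lowest located minimum, by 0.5 kcal/mol, which counts as about the same. The height of the barrier closes the answer: with the saddle point and the minima on both sides kept as optimised at B3LYP-D3(BJ)/def2-SVP, the barrier in electronic energy above the minimum at the reactant end of the path in the gas phase comes to 41.7 kcal/mol at B3LYP-D3(BJ)/def2-SVP, 46.2 kcal/mol at B3LYP/6-31G(d), 37.1 kcal/mol at PBE0-D3(BJ)/def2-SVP, 41.1 kcal/mol at ωB97M-V/def2-TZVP and 39.4 kcal/mol at PBE0-D3(BJ)/def2-TZVP. The blind forecast of 35.0 kcal/mol for the barrier in electronic energy above the minimum at the reactant end of the path at PBE0-D3(BJ)/def2-TZVP//B3LYP-D3(BJ)/def2-SVP in the gas phase was 4.4 kcal/mol too low.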